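Let us start with what sits on the reacting atoms in `CS[c:1]1o[cH:8][cH:5][cH:2]1.CC(=O)OC[CH:6]=[O:4]>>CS[C@@:1]12O[C@@H:8]([CH:5]=[CH:2]1)[O:4][C@@H:6]2COC(C)=O`. C1 carries the methylthio group and stands next to the ring oxygen, and C8, on the other side of that oxygen, carries a hydrogen. C6 is the aldehyde carbon, with O4 double-bonded to it and the acetoxymethyl arm on its other side. C1-C6 and C8-O4 are the two bonds that form. C6-O4 drops to a single bond, C1-C2 and C5-C8 each drop to a single bond, and C2-C5 rises to a double bond.

The step drawn here, read from left to right, is a hetero-Diels-Alder reaction of a diene with a heterodienophile.

The saddle point we look at is exo, and its reacting atoms form a ring of six atoms. How high should it lie? From the structures one would expect the strong, polarized carbon-oxygen pi bond to make a poor partner without a catalyst. The barrier should then sit above that of an ordinary alkene. The forecaster reasoned that the methylthio group would help somewhat by raising the electron density of the diene. The forecaster thought that the ester arm would sharpen the electrophilicity of C6. For the overall energy, the forecaster argued that the new sigma bonds would only just outweigh three costs: the stabilisation lost by the furan ring, the lost carbonyl pi bond and the bicyclic framework.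

Now we need a convention. Here the level is ωB97M-V/def2-TZVP//B3LYP-D3(BJ)/def2-SVP in the gas phase, energies are told in electronic energy and a barrier is measured from the separated molecules, save where something else is named. We begin with a barrier that comes to 24.9 kcal/mol in electronic energy above the separated molecules at ωB97M-V/def2-TZVP//B3LYP-D3(BJ)/def2-SVP in the gas phase. On the height of this climb, the blind forecast of 27.0 kcal/mol for the barrier in electronic energy above the separated molecules at ωB97M-V/def2-TZVP//B3LYP-D3(BJ)/def2-SVP in the gas phase was 2.1 kcal/mol too high.

Let us walk through the kinds of energy, one at a time. Zero-point energy comes in, and we write a barrier that comes to 26.8 kcal/mol in electronic energy with zero-point energy above the separated molecules at ωB97M-V/def2-TZVP//B3LYP-D3(BJ)/def2-SVP in the gas phase. Enthalpy is the next kind, with a barrier that comes to 26.0 kcal/mol in enthalpy above the separated molecules at ωB97M-V/def2-TZVP//B3LYP-D3(BJ)/def2-SVP in the gas phase. Then the calculation brings us to a barrier that comes to 40.7 kcal/mol in free energy (harmonic, 1 atm) above the separated molecules at ωB97M-V/def2-TZVP//B3LYP-D3(BJ)/def2-SVP in the gas phase. Turning to the low modes, we reach a barrier that comes to 41.2 kcal/mol in free energy (low modes after Grimme, 1 atm) above the separated molecules at ωB97M-V/def2-TZVP//B3LYP-D3(BJ)/def2-SVP in the gas phase.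

The standard state of a free energy for dissolved molecules is the reference concentration at which each molecule is counted, a mole per litre, where a gas is counted at a reference pressure of an atmosphere. With that reference, we have a barrier that comes to 38.8 kcal/mol in free energy (harmonic, 1 M) above the separated molecules at ωB97M-V/def2-TZVP//B3LYP-D3(BJ)/def2-SVP in the gas phase. Our last entry for the climb is a barrier that comes to 39.3 kcal/mol in free energy (low modes after Grimme, 1 M) above the separated molecules at ωB97M-V/def2-TZVP//B3LYP-D3(BJ)/def2-SVP in the gas phase.

Now to where the step leads. The step ends in a -1.8 kcal/mol reaction energy in electronic energy between the separate, relaxed molecules of the two sides at ωB97M-V/def2-TZVP//B3LYP-D3(BJ)/def2-SVP in the gas phase. The blind forecast of -5.0 kcal/mol for the reaction energy in electronic energy between the separate, relaxed molecules of the two sides at ωB97M-V/def2-TZVP//B3LYP-D3(BJ)/def2-SVP in the gas phase was 3.2 kcal/mol too low. We also note a 6.4 kcal/mol reaction energy in electronic energy between the minima at the two ends of the path at ωB97M-V/def2-TZVP//B3LYP-D3(BJ)/def2-SVP in the gas phase. We then write a 13.6 kcal/mol reaction energy in electronic energy between the minima at the two ends of the path at B3LYP-D3(BJ)/def2-SVP in the gas phase.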